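What does a reader see first in `C[C:7](=[O:3])[NH:9][CH:2]=O` set beside `[H]/[N:9]=[C:7](\C)[O:3][CH:2]=O`? The forecaster thought at once of a formyl group that wanders. C2 is bonded to N9 on the left and to O3 on the right. N9-C2 breaks, O3-C2 forms, and the hydrogen on N9 stays where it is. N9, C7, O3 and C2 make up the ring of four atoms through which the shift must pass. C7-N9 rises to a double bond, and C7-O3 drops to a single bond.

What would such a passage cost? The forecaster reasoned that a ring of four reacting atoms would allow only poor orbital overlap. It reasoned further that the conjugation of the acetyl amide unit would be partly given up on the way to the imine. The forecaster held that the lone pair on nitrogen would have to be withdrawn from that conjugation. To the forecaster the methyl group on C7 should help only mildly, and the hydrogen on C2 was expected to contribute nothing special. On these arguments the forecaster expected a costly migration.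

Where along the path would the saddle point lie? The forecaster judged the imide to be the more stable form, so it expected a step that costs energy. The forecaster concluded that this should push the transition state toward the product side. It therefore expected the bond to nitrogen to be considerably stretched, and it expected the new bond to oxygen to be the shorter of the two.

What has to be known before any of this can be weighed? To begin with, the shape of the path: the path runs in one stage, and along the path N9-C2 and O3-C2 change together. The saddle point carries a single imaginary frequency of 440i cm-1. Then come the distances. The calculation gives O3-C2 at 1.73 Å and N9-C2 at 1.83 Å at the transition state. For scale, the same geometries show N9-C2 measuring 1.39 Å at the reactant end of the path and O3-C2 measuring 1.37 Å at the product end of the path.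

Distances alone leave open how much bonding remains, and that calls for a convention: by bond order is meant the Wiberg bond order in the IAO basis, by charge the IAO charge, at B3LYP-D3(BJ)/def2-SVP. The calculation gives a bond order of 0.51 for O3-C2 at the transition state and a bond order of 0.48 for N9-C2. How far along is that? O3-C2 has covered 50% of the way to its product bond order, and N9-C2 has covered 58% of the way to its product bond order. On the average of the pair, the two forming and breaking bonds have made 54% of their change in bond order on average. The other bonds of the ring have their say as well, with a bond order of 1.56 for C7-N9 and a bond order of 1.30 for C7-O3.

Does the migrating carbon change its charge on the way? The calculation gives a charge of 0.32 e on C2 at the reactant end of the path and then a charge of 0.38 e on C2 at the transition state.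

Only now is the energy in question, and it too needs its terms fixed: unless something else is named, an energy here is an electronic energy at ωB97M-V/def2-TZVP on geometries from B3LYP-D3(BJ)/def2-SVP in the gas phase, and a barrier is counted from the minimum at the reactant end of the path. The calculation gives a 41.0 kcal/mol barrier in electronic energy above the minimum at the reactant end of the path at ωB97M-V/def2-TZVP//B3LYP-D3(BJ)/def2-SVP in the gas phase. Across the whole step it gives a reaction energy of 17.8 kcal/mol in electronic energy between the minima at the two ends of the path at ωB97M-V/def2-TZVP//B3LYP-D3(BJ)/def2-SVP in the gas phase.

That leaves the guesses, one at a time. On the height of the climb, the blind forecast of 38.0 kcal/mol for the barrier in electronic energy above the minimum at the reactant end of the path at ωB97M-V/def2-TZVP//B3LYP-D3(BJ)/def2-SVP in the gas phase came out 3.0 kcal/mol too low. On the forming bond, the blind forecast of 1.76 Å for O3-C2 at the transition state came out 0.03 Å too long, which counts as a hit. On the breaking bond, the forecast of 2.00 Å for N9-C2 came out 0.17 Å too long. On the place of the saddle point along the path, the blind forecast that the transition state would be late does not hold: this is a central transition state.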